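In `CC(=O)c1ccc(/[N:2]=[C:5](\C)[CH-:1][N+:7]#[C:4]C)cc1>>CC(=O)c1ccc(-[n:2]2[c:4](C)[n:7][cH:1][c:5]2C)cc1` the bond that has to be made is C4-N2. The step drawn here, read from left to right, is a ring closure of a C-imidoyl nitrile ylide to an imidazole. No bond has to be broken outright; what remains is how the others are drawn. The reactant carries a negative formal charge on C1 and a positive one on N7. C4-N7 is drawn as a triple bond, C5-N2 as a double bond and C1-C5 as a single bond. In the product all three stand in a five-membered ring of N2, C4, N7, C1 and C5. N2 keeps the benzene ring with its acetyl group, and C4 and C5 keep their methyl groups.

How high is the saddle point on the way to that ring, and how far below the reactant does the product lie? The saddle point and the minima on both sides were optimised at B3LYP-D3(BJ)/def2-SVP in gas phase, and every other level here is a single point on those geometries. What follows is electronic energy at B3LYP-D3(BJ)/def2-SVP in the gas phase wherever nothing else is named, with each barrier counted from the minimum at the reactant end of the path. The calculation gives a barrier in electronic energy above the minimum at the reactant end of the path at B3LYP-D3(BJ)/def2-SVP in the gas phase that comes to 1.1 kcal/mol. Between the two ends of the path stands a -54.9 kcal/mol reaction energy in electronic energy between the minima at the two ends of the path at B3LYP-D3(BJ)/def2-SVP in the gas phase.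

What becomes of these two numbers at other levels? Take B3LYP/6-31G(d) to begin with. Its single points yield a barrier in electronic energy above the minimum at the reactant end of the path at B3LYP/6-31G(d)//B3LYP-D3(BJ)/def2-SVP in the gas phase that comes to 2.1 kcal/mol. For the two ends of the path they yield a -52.9 kcal/mol reaction energy in electronic energy between the minima at the two ends of the path at B3LYP/6-31G(d)//B3LYP-D3(BJ)/def2-SVP in the gas phase.

What does a different functional give on that basis set? M06-2X/6-31G(d) is the level to ask. Its barrier is a barrier in electronic energy above the minimum at the reactant end of the path at M06-2X/6-31G(d)//B3LYP-D3(BJ)/def2-SVP in the gas phase that comes to 1.5 kcal/mol. Its value for the whole step is a -63.2 kcal/mol reaction energy in electronic energy between the minima at the two ends of the path at M06-2X/6-31G(d)//B3LYP-D3(BJ)/def2-SVP in the gas phase. How does that barrier stand beside the one at the geometry's own level? Set against B3LYP-D3(BJ)/def2-SVP, M06-2X/6-31G(d)//B3LYP-D3(BJ)/def2-SVP moves the barrier, counted from the minimum at the reactant end of the path, by 0.4 kcal/mol, which counts as about the same, both in electronic energy in the gas phase.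

The next level to ask is PBE0-D3(BJ)/def2-SVP. What does this level give for the saddle point? Its single points yield a barrier in electronic energy above the minimum at the reactant end of the path at PBE0-D3(BJ)/def2-SVP//B3LYP-D3(BJ)/def2-SVP in the gas phase that comes to 1.1 kcal/mol. The whole step carries a -61.6 kcal/mol reaction energy in electronic energy between the minima at the two ends of the path at PBE0-D3(BJ)/def2-SVP//B3LYP-D3(BJ)/def2-SVP in the gas phase. Set against B3LYP-D3(BJ)/def2-SVP, PBE0-D3(BJ)/def2-SVP//B3LYP-D3(BJ)/def2-SVP moves the barrier, counted from the minimum at the reactant end of the path, by 0.1 kcal/mol, which counts as about the same, both in electronic energy in the gas phase.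

And ωB97X-D/def2-SVP, on that basis set as well? For the saddle point it yields a barrier in electronic energy above the minimum at the reactant end of the path at ωB97X-D/def2-SVP//B3LYP-D3(BJ)/def2-SVP in the gas phase that comes to 1.0 kcal/mol. For the closed ring it yields a -63.8 kcal/mol reaction energy in electronic energy between the minima at the two ends of the path at ωB97X-D/def2-SVP//B3LYP-D3(BJ)/def2-SVP in the gas phase. Set against B3LYP-D3(BJ)/def2-SVP, ωB97X-D/def2-SVP//B3LYP-D3(BJ)/def2-SVP moves the barrier, counted from the minimum at the reactant end of the path, by 0.2 kcal/mol, which counts as about the same, both in electronic energy in the gas phase.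

One level remains, ωB97M-V/def2-TZVP, with a basis set of its own among these. What does it make of the same structures? The saddle point stands at a barrier in electronic energy above the minimum at the reactant end of the path at ωB97M-V/def2-TZVP//B3LYP-D3(BJ)/def2-SVP in the gas phase that comes to 0.8 kcal/mol. The ring closure as a whole comes out as a -62.6 kcal/mol reaction energy in electronic energy between the minima at the two ends of the path at ωB97M-V/def2-TZVP//B3LYP-D3(BJ)/def2-SVP in the gas phase. Set against B3LYP-D3(BJ)/def2-SVP, ωB97M-V/def2-TZVP//B3LYP-D3(BJ)/def2-SVP moves the barrier, counted from the minimum at the reactant end of the path, by 0.3 kcal/mol, which counts as about the same, both in electronic energy in the gas phase.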